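Which bonds have to be made and broken, and between which labelled atoms, in `C1C[N+:1]([O-:6])=[CH:4]C1.CN(C)C(=O)[C:9]#[N:5]>>CN(C)C(=O)[C:9]1=[N:5][C@@H:4]2CCC[N:1]2[O:6]1`?

As drawn, from left to right, this step is a 1,3-dipolar cycloaddition of a nitrone to a cyano group.

Two bonds form, C4-N5 and O6-C9, and no bond breaks as drawn. C4-N1 drops to a single bond. N5-C9, a triple bond in the reactant, is a double bond in the product.

What are the two molecules? The nitrone is a ring of five atoms: N1, C4 and three methylene carbons. N1 bears the formal positive charge and O6 the formal negative charge. C4 carries one hydrogen and is doubly bonded to N1. In the other molecule, C9 and N5 make up the cyano group, and C9 is attached to the carbonyl carbon of a dimethylamide group.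

What does the product look like? O6, N1, C4, N5 and C9 make a new ring of five atoms, fused to the nitrone's ring along C4-N1. The formal charges on N1 and O6 are gone. C4 is a stereocentre with one configuration drawn, and the dimethylamide group stands on C9.

The level is B3LYP-D3(BJ)/def2-SVP throughout, and the kind of energy is electronic; as its zero a barrier has the separated molecules; no structure was relaxed in a solvent model: each such model acts on the gas-phase geometries as they are.

For this step a barrier of 4.7 kcal/mol in the gas phase stands beside one of 7.0 kcal/mol in a conductor-like polarizable continuum model of toluene; the shift with the change of medium is +2.3 kcal/mol.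

In the class as counted, 56 steps, the same change of medium shifts the barrier by +2.2 kcal/mol in the median, and by +0.9 kcal/mol to +3.3 kcal/mol in eight of ten; this step belongs to those counted and lies within that span.

With a further step of the class in view, the barrier in the gas phase plus 2.2 kcal/mol serves as the estimate of the one in the conductor-like model of toluene, plus or minus 1.3 kcal/mol, the farthest that the span runs from its median; the margin is as wide as the shift scatters in the class and says nothing of a model's accuracy; at 1.3 kcal/mol the margin is over half of the median's 2.2 kcal/mol: the rule says which way the barrier shifts rather than how far.

Taking this step as the case, 4.7 kcal/mol plus 2.2 kcal/mol is 6.9 kcal/mol, beside 7.0 kcal/mol computed in the conductor-like model of toluene, a distance of 0.1 kcal/mol, inside the margin; without the 2.2 kcal/mol of the rule the gap is 2.3 kcal/mol.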